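Let us start with what is on the board, the cyclopropyl member: `C[C:1]#[N+:8][O-:2].C1CC1[C:5]#[CH:7]>>C[c:1]1[n:8][o:2][c:5](C2CC2)[cH:7]1`. The nitrile oxide `C[C:1]#[N+:8][O-:2]` brings C1, which carries a methyl group, and O2; between them stands N8. The alkyne `[CH:7]#[C:5]C1CC1` brings C7, which carries only hydrogen, and C5, which carries the cyclopropyl group. Now we rub out that group and write the dimethoxyboryl group on the same carbon, which gives the alkyne `[CH:7]#[C:5]B(OC)OC`. The dipole stays as drawn. Two bonds form in both members, C1-C7 and O2-C5, and the product is a ring of five atoms. The one change sits directly on a reacting atom, C5, the carbon that takes up O2.

What would we say from the drawing alone? The forecaster pictured the oxygen of the dipole as nucleophilic. It judged that the cyclopropyl group would be a small, mild donor with no special activation to offer. The forecaster reasoned that boron would keep an empty orbital in conjugation with the triple bond. It mistakenly expected that orbital to make the boron-bearing carbon the electrophilic site for the attacking oxygen, whereas such a π acceptor makes the far carbon, C7, the electrophilic one. From that mistaken premise it argued that boron would take up negative charge building on C5, though a nucleophile attacking C5 would put that charge on C7 instead. The forecaster expected the dimethoxyboryl member to have the lower barrier by a moderate margin.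

What follows is electronic energy at ωB97M-V/def2-TZVP on geometries from B3LYP-D3(BJ)/def2-SVP in the gas phase, with each barrier counted from the separated molecules, wherever nothing else is named. On the direction of the effect, the blind forecast that the dimethoxyboryl member would have the lower barrier holds: the barrier in electronic energy above the separated molecules at ωB97M-V/def2-TZVP//B3LYP-D3(BJ)/def2-SVP in the gas phase for the cyclopropyl member, 15.2 kcal/mol, is higher than that for the dimethoxyboryl member, 11.7 kcal/mol. The blind forecast of 3.0 kcal/mol for the gap by which the dimethoxyboryl member would lie below the other, both barriers taken in electronic energy above the separated molecules at ωB97M-V/def2-TZVP//B3LYP-D3(BJ)/def2-SVP in the gas phase, came out 0.5 kcal/mol too small, which counts as a hit. Written as one difference, the barrier in electronic energy above the separated molecules at ωB97M-V/def2-TZVP//B3LYP-D3(BJ)/def2-SVP in the gas phase of the cyclopropyl member lies 3.5 kcal/mol above that of the dimethoxyboryl member. We add a second pair of barriers to the board: the barrier in electronic energy above the separated molecules at B3LYP-D3(BJ)/def2-SVP in the gas phase for the dimethoxyboryl member, 6.5 kcal/mol, is lower than that for the cyclopropyl member, 11.2 kcal/mol. Where does each step end? The reaction energy in electronic energy between the separate, relaxed molecules of the two sides at ωB97M-V/def2-TZVP//B3LYP-D3(BJ)/def2-SVP in the gas phase for the cyclopropyl member, -85.9 kcal/mol, is lower than that for the dimethoxyboryl member, -80.1 kcal/mol.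

Next we put the two saddle points side by side and go bond by bond. The group stands on C5. The bond to ask about now is O2-C5. O2-C5 at the transition state of the dimethoxyboryl member, 2.52 Å, is longer than that bond at the transition state of the cyclopropyl member, 2.44 Å. Then we look across the triple bond to C7, where C1-C7 forms. C1-C7 at the transition state of the cyclopropyl member, 2.20 Å, is longer than that bond at the transition state of the dimethoxyboryl member, 2.14 Å. Bond orders are Wiberg bond orders in the IAO basis, at B3LYP-D3(BJ)/def2-SVP. How far have the two forming bonds come by that measure? The mean share of their change in bond order that the two forming bonds have made at the transition state of the dimethoxyboryl member, 18%, and that at the transition state of the cyclopropyl member, 18%, are about the same. How evenly do they change within each member? The synchronicity at the transition state of the cyclopropyl member, 0.80, is larger than that at the transition state of the dimethoxyboryl member, 0.72. And where on the path do the two saddle points stand? The transition state is early in both members.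

Now, which O2-C5 distance at the transition state goes with the lower barrier in this pair? In this pair the lower barrier in electronic energy above the separated molecules at ωB97M-V/def2-TZVP//B3LYP-D3(BJ)/def2-SVP in the gas phase goes with the longer O2-C5 distance at the transition state.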